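The reactant end of the path holds the two molecules on the left of this scheme: `CC(=O)[N-:1][N+:4](C)=[CH2:8].CO[C:5](C)=[CH2:7]>>CO[C@:5]1(C)[CH2:8][N:4](C)[N:1](C(C)=O)[CH2:7]1`. The step drawn here, read from left to right, is a 1,3-dipolar cycloaddition of an azomethine imine to an alkene.

In the left-hand molecule, N1 carries the acetyl group and a formal negative charge. Its neighbour N4 carries a methyl group and a formal positive charge, and a double bond joins N4 to the methylene end C8. In the right-hand molecule, C5 carries a methoxy group and a methyl group, and a double bond joins C5 to the methylene end C7.

Comparing the two sides of the scheme tells which bonds are at stake. C8-C5 forms and N1-C7 forms, two new bonds between the molecules. C8-N4 drops to a single bond, and C5-C7 drops to a single bond. N1 and N4 stay bonded to each other, and the acetyl, methyl and methoxy groups stay on their atoms. The drawn product has a five-membered ring with two neighbouring nitrogens and no formal charges. C5 is drawn as a stereocentre.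

Energies and bond orders now come in, and two conventions hold for them. The level is B3LYP-D3(BJ)/def2-SVP in the gas phase and the energies are given in electronic energy, unless something else is named; a barrier is counted from the complex of the two partners. Charges are IAO charges and bond orders are Wiberg bond orders in the IAO basis.

How far apart do C8 and C5 stand, and N1 and C7, at a point on the climb? 26% into the stretch of the path in which the bonds change, the electronic energy at B3LYP-D3(BJ)/def2-SVP in the gas phase stands at 13.8 kcal/mol above the complex of the two partners; C8-C5 is 2.44 Å long (bond order 0.14), N1-C7 is 2.42 Å long (0.13).

Where does the transition state lie? The transition state lies at 46% of the stretch of the path in which the bonds change. Judged by how far the bond changes have come, the transition state is early.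

How high does the transition state stand above the complex? The calculation gives a barrier in electronic energy above the complex of the two partners at B3LYP-D3(BJ)/def2-SVP in the gas phase that comes to 17.4 kcal/mol. Beside it stands a barrier in electronic energy above the complex of the two partners at ωB97M-V/def2-TZVP//B3LYP-D3(BJ)/def2-SVP in the gas phase that comes to 21.7 kcal/mol.

How many stages does the path run through? The path runs in one stage.

Do C8-C5 and N1-C7 change together or one after the other? C8-C5 reaches half of its change at 52% of the stretch of the path in which the bonds change, and N1-C7 reaches half of its change at 60% of that stretch.

Which distances do C8-C5 and N1-C7 reach past the transition state? 97% into the stretch of the path in which the bonds change, the electronic energy at B3LYP-D3(BJ)/def2-SVP in the gas phase stands at 16.9 kcal/mol below the complex of the two partners; C8-C5 is 1.57 Å long (bond order 0.93), N1-C7 is 1.66 Å long (0.88).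

The point at 97% of that stretch is not the path's end: its energy stands 16.7 kcal/mol above the minimum at the product end of the path. The calculation assigns the step a reaction energy of -33.6 kcal/mol in electronic energy between the minima at the two ends of the path at B3LYP-D3(BJ)/def2-SVP in the gas phase.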